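I start with what the forecaster could see: the open reactant `C[N:5]([C:9]#N)N[CH:3]=[O:2]`, the closed product `CN1N[C@@H]1OC#N`, the list of changing bonds, and the question. What it could not see: any energy, any length, any bond order from the calculation.

I read the drawing myself. N5 carries a methyl group, a cyano group through C9, and the neighbouring nitrogen. That nitrogen carries the formyl carbon C3, and C3 is double-bonded to O2. In the product N5-C3 forms. That gives a three-membered ring of N5, the other nitrogen and C3. The cyano group moves as well. N5-C9 breaks. C9-O2 forms. C3-O2 drops to a single bond. The reacting atoms N5, C3, O2 and C9 make a ring of four atoms at the transition state.

Now the forecast. The forecaster reasoned that a linear cyano group is awkward to pass across four centres. It reasoned that C9 would have to bond to nitrogen and oxygen from the same side, and that this would force bending at C9 with poor overlap. It also expected the conjugation of N5 to be lost as C3 rehybridises. From these points the forecaster concluded that the barrier should be high. The forecaster thought the small ring would make the step cost energy. It expected that cost to arrive only when the ring closure was almost done. A late transition state was therefore expected. The old bond from C9 should then be stretched beyond a normal single bond, and the new bond to oxygen was expected to be fairly advanced. The forecaster pictured the two partial bonds at C9 as alike in length.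

Now the calculation, one item at a time. I take the geometry at the saddle point. The breaking bond starts with N5-C9 at 1.35 Å at the reactant end of the path. The optimised saddle point has N5-C9 at 1.57 Å at the transition state. On this bond's stretch: the forecast of 1.90 Å for N5-C9 was 0.33 Å too long.

Next, the bond to oxygen. At the same point I find C9-O2 at 1.61 Å. The forecast of 1.85 Å for C9-O2 was 0.24 Å too long. The ring-closing bond is already nearly formed, and the structure shows N5-C3 at 1.47 Å.

How does the molecule move over the top? The saddle point has a single imaginary frequency of 473i cm-1. In that motion, of the stretching of the three forming and breaking bonds in the imaginary mode, C9-O2 makes up 60%, and of the stretching of the three forming and breaking bonds in the imaginary mode, N5-C3 makes up 6%.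

How far has each bond come? A convention before that: bond orders are Wiberg bond orders in the IAO basis and charges are IAO charges, at B3LYP-D3(BJ)/def2-SVP. For the ring closure, N5-C3 has made 82% of its change in bond order at the transition state. For the oxygen end of the cyano shift, C9-O2 has made 54% of its change in bond order. For the nitrogen end, N5-C9 has made 38% of its change in bond order. As for the sequence, along the path N5-C3 changes before C9-O2, and along the path N5-C9 lags behind N5-C3. Over the set, on average the three forming and breaking bonds stand at 58% of their change in bond order at the transition state. Where the saddle point lies on the path is now settled: the blind forecast that the transition state would be late does not hold: the saddle point is central.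

The energies remain. I fix the convention: unless something else is named, an energy here is an electronic energy at ωB97M-V/def2-TZVP on geometries from B3LYP-D3(BJ)/def2-SVP in the gas phase, and a barrier is counted from the minimum at the reactant end of the path. From open chain to small ring the calculation gives a 34.3 kcal/mol reaction energy in electronic energy between the minima at the two ends of the path at ωB97M-V/def2-TZVP//B3LYP-D3(BJ)/def2-SVP in the gas phase. The climb to the four-atom ring comes out as a barrier of 75.9 kcal/mol in electronic energy above the minimum at the reactant end of the path at ωB97M-V/def2-TZVP//B3LYP-D3(BJ)/def2-SVP in the gas phase. Against that height, the blind forecast of 58.0 kcal/mol for the barrier in electronic energy above the minimum at the reactant end of the path at ωB97M-V/def2-TZVP//B3LYP-D3(BJ)/def2-SVP in the gas phase was 17.9 kcal/mol too low.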